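The question: which bonds change, in what sequence, and how high is the barrier in the step `CC(=O)Oc1cc[n:5]cc1.C[C:7](=[O:1])[O:6][OH:3]>>CC(=O)Oc1cc[n+:5]([O-:3])cc1.C[C:7]([OH:1])=[O:6]`?

One reactant is a pyridine ring with N5 as its nitrogen and the ester group on the ring carbon para to N5. The other reactant is a peracid. There O3 carries H3 and is joined to O6, and O6 sits on C7, which also bears O1 as its carbonyl oxygen and a methyl group. N5-O3 and H3-O1 form, while O3-H3 and O3-O6 break. O6-C7 rises to a double bond and C7-O1 drops to a single bond. In the drawn products O3 sits on N5, with a formal positive charge on N5 and a formal negative charge on O3, and the former H3 sits on O1. The step drawn here, read from left to right, is an oxidation of a pyridine at nitrogen to its N-oxide by a peracid.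

The forecaster reasoned that the peracid would be a weak oxidant. It reasoned that N5 would be close to the nitrogen of a plain pyridine in nucleophilicity. The forecaster concluded that the barrier would be moderate to high. The forecaster expected O3-O6 to change earlier than H3-O1. It reasoned that the hop of H3 from O3 to O1 would be short and would finish late. In the forecaster's view neither N5-O3 nor O3-O6 would come close to its product geometry, so the transition state should be central. The forecaster reasoned that oxygen transfer would come first and proton relocation then, so the path should run in two stages.

Now to the calculation. For the numbers below, unless the sentence names something else, read every energy as electronic energy at B3LYP-D3(BJ)/def2-SVP in the gas phase and every barrier as measured from the complex of the two partners. Likewise, by bond order is meant the Wiberg bond order in the IAO basis.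

The atoms to watch along the path are N5, O3, O6 and H3: once 5% of the stretch of the path in which the bonds change lies behind, the electronic energy at B3LYP-D3(BJ)/def2-SVP in the gas phase has come to 18.1 kcal/mol above the complex of the two partners; N5-O3 measures 2.13 Å (bond order 0.13), H3-O1 measures 1.74 Å (0.10), O3-H3 measures 0.99 Å (0.74), O3-O6 measures 1.55 Å (0.83).

Where does the transition state lie? The transition state is reached at 47% of the stretch of the path in which the bonds change. The climb to this point comes out as a barrier that comes to 31.5 kcal/mol above the complex of the two partners, in electronic energy at ωB97M-V/def2-TZVP//B3LYP-D3(BJ)/def2-SVP in the gas phase. The energies of the path itself give a barrier that comes to 26.2 kcal/mol above the complex of the two partners, in electronic energy at B3LYP-D3(BJ)/def2-SVP in the gas phase. The blind forecast of 30.0 kcal/mol for the barrier in electronic energy above the complex of the two partners at B3LYP-D3(BJ)/def2-SVP in the gas phase turned out 3.8 kcal/mol too high.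

How far have the bonds moved by then? The blind forecast that the transition state would be central does not hold: the four forming and breaking bonds have made 31% of their change in bond order at the transition state, on average: by that measure (under 40% early, over 60% late) it is early; where it lies on the way, in per cent of the stretch, is another measure.

And do the bonds change together or one after the other? The blind forecast that O3-O6 would change before H3-O1 along the path holds: along the path H3-O1 lags behind O3-O6. Along the oxygen atoms, O3-O6 reaches half of its change at 42% of the stretch of the path in which the bonds change, and N5-O3 reaches half of its change at 58% of that stretch. For H3, H3-O1 reaches half of its change at 81% of that stretch, and O3-H3 reaches half of its change at 87% of that stretch.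

As for the profile, the blind forecast that the path would run in two stages does not hold: the path has a single stage.

Now turn once more to N5, O6 and H3: once 99% of the stretch of the path in which the bonds change lies behind, the electronic energy at B3LYP-D3(BJ)/def2-SVP in the gas phase has come to 3.3 kcal/mol below the complex of the two partners; N5-O3 measures 1.39 Å (bond order 1.11), H3-O1 measures 1.05 Å (0.65), O3-H3 measures 1.50 Å (0.21), O3-O6 measures 2.29 Å (0.03). From the point at 99% of that stretch the energy has 24.7 kcal/mol yet to fall to the minimum at the product end of the path. The step has a -28.0 kcal/mol reaction energy between the minima at the two ends of the path, in electronic energy at B3LYP-D3(BJ)/def2-SVP in the gas phase.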